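`Fc1ccccc1[C:4]#[N+:3][S-:5].N#CC[CH:8]=[CH2:2]`

As drawn, the 2-fluorophenyl group sits directly on C4 of the dipole `Fc1ccccc1[C:4]#[N+:3][S-:5]`, with N3 next to it and S5 at the other end. The alkene `[CH2:2]=[CH:8]CC#N` has a bare methylene end at C2, and its C8 carries a methylene group bearing the cyano group. The whole step for this member: `Fc1ccccc1[C:4]#[N+:3][S-:5].N#CC[CH:8]=[CH2:2]>>N#CC[C@@H:8]1[S:5][N:3]=[C:4](c2ccccc2F)[CH2:2]1`. C4-C2 forms, S5-C8 forms, and the product is a five-membered ring. The other member has a propyl group on C4 instead, as in `CCCC#[N+][S-]`, with the same alkene. The change sits right on an atom that gains a bond.

From the structures one would expect the aryl ring to conjugate with the dipole and make it a more stabilized, less eager partner. The forecaster reasoned that the fluorine would pull electron density from the ring and lower the occupied orbitals of the dipole. The ortho group should also have to twist as the ring closes, at a small cost near the forming C4-C2 bond. The propyl group would offer no conjugation, and the forecaster argued that this dipole would have a higher occupied orbital and a better match with the alkene. The forecaster concluded that the propyl member would have the lower barrier and named a size for the gap.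

Barriers are counted from the separated molecules; unless something else is named they are given in electronic energy, in the gas phase, at ωB97M-V/def2-TZVP//B3LYP-D3(BJ)/def2-SVP. The blind forecast that the propyl member would have the lower barrier holds: the barrier in electronic energy above the separated molecules at ωB97M-V/def2-TZVP//B3LYP-D3(BJ)/def2-SVP in the gas phase for the propyl member, 7.4 kcal/mol, is lower than that for the 2-fluorophenyl member, 9.1 kcal/mol. On the size of the gap, the blind forecast of 1.5 kcal/mol for the gap by which the propyl member would lie below the other, both barriers taken in electronic energy above the separated molecules at ωB97M-V/def2-TZVP//B3LYP-D3(BJ)/def2-SVP in the gas phase, came out 0.2 kcal/mol too small, which counts as a hit. Swapping the 2-fluorophenyl group for propyl on C4, the barrier in electronic energy above the separated molecules at ωB97M-V/def2-TZVP//B3LYP-D3(BJ)/def2-SVP in the gas phase of the propyl member lies 1.7 kcal/mol below that of the 2-fluorophenyl member. For comparison, the barrier in electronic energy above the separated molecules at B3LYP-D3(BJ)/def2-SVP in the gas phase for the propyl member, 1.7 kcal/mol, is lower than that for the 2-fluorophenyl member, 4.9 kcal/mol.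

Now the transition states. Bond orders are Wiberg bond orders in the IAO basis and charges are IAO charges, at B3LYP-D3(BJ)/def2-SVP. Start at the carbon that carries the changed group: C4-C2 at the transition state of the propyl member, 2.20 Å, is shorter than that bond at the transition state of the 2-fluorophenyl member, 2.25 Å. With both forming bonds in view, the optimised structures have C4-C2 at 2.25 Å and S5-C8 at 2.74 Å at the transition state of the 2-fluorophenyl member, and C4-C2 at 2.20 Å and S5-C8 at 2.74 Å at the transition state of the propyl member. The two members are about the same in the S5-C8 distance, the charge on C2 and the charge on C8, all at the transition state. The transition state is early in both members. At the end of the step, the reaction energy in electronic energy between the separate, relaxed molecules of the two sides at ωB97M-V/def2-TZVP//B3LYP-D3(BJ)/def2-SVP in the gas phase for the 2-fluorophenyl member, -53.8 kcal/mol, is lower than that for the propyl member, -51.7 kcal/mol.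

Now the charges on the two ends of the dipole. The saddle points show a charge of 0.11 e on C4 at the transition state of the 2-fluorophenyl member and a charge of 0.13 e on C4 at the transition state of the propyl member. At the sulfur end, the charge on S5 at the transition state of the propyl member, -0.01 e, is more negative than that at the transition state of the 2-fluorophenyl member, 0.04 e. Does the charge on S5 go along with the barrier here?

In this pair the lower barrier in electronic energy above the separated molecules at ωB97M-V/def2-TZVP//B3LYP-D3(BJ)/def2-SVP in the gas phase goes with the more negative charge on S5 at the transition state.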